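`Clc1ccc([C:8]#[N+:2][S-:9])cc1.COC(=O)[CH:5]=[CH2:4]>>COC(=O)[C@@H:5]1[S:9][N:2]=[C:8](c2ccc(Cl)cc2)[CH2:4]1`

`COC(=O)C[C:8]#[N+:2][S-:9].COC(=O)[CH:5]=[CH2:4]>>COC(=O)C[C:8]1=[N:2][S:9][C@@H:5](C(=O)OC)[CH2:4]1`

One class holds both reactions shown: taken from left to right as drawn, either one is a 1,3-dipolar cycloaddition of a nitrile sulfide to an alkene.

One group is swapped between these two reactions: C8 carries a 4-chlorophenyl ring in the 4-chlorophenyl member and a (methoxycarbonyl)methyl group in the (methoxycarbonyl)methyl member. On the left-hand side of each reaction stand two separate molecules. One is the nitrile sulfide, a chain of C8, N2 and S9 with a triple bond between C8 and N2, a positive charge on N2 and a negative charge on S9. The other, the same in both members, is methyl acrylate: C5 bears the ester group and C4 is the methylene end of the double bond. The right-hand side of each reaction is one molecule with a five-membered ring. That ring runs through C8, N2, S9, C5 and C4 and back to C8. Two bonds are new on the right-hand side: C8-C4 and S9-C5. C8-N2 is drawn triple on the left and double on the right, C4-C5 drops to a single bond, and the charges on N2 and S9 are gone. Every atom of the left-hand side stands in the product. The swapped group is bonded to C8 on both sides, directly on an atom whose bonds change: on the left at the carbon end of the nitrile sulfide, on the right at the ring carbon between N2 and C4. In the 4-chlorophenyl member, C8 is joined to a benzene ring with chlorine para to that bond. In the (methoxycarbonyl)methyl member, C8 is joined to a methylene carbon that carries a methyl ester.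

The four reaction energies are computed at B3LYP-D3(BJ)/def2-SVP for the gas phase; both reaction energies are defined alike: the difference between the separate, relaxed molecules of the two sides, with the left-hand side subtracted; the same structures, optimised at B3LYP-D3(BJ)/def2-SVP, are used for both kinds of energy, and the harmonic frequencies come from that level; lower means further towards the negative; at 1.0 kcal/mol or less apart, two reaction energies are too close to call; zero-point correction means adding, for each molecule, the energy that its harmonic vibrations keep at absolute zero.

The 4-chlorophenyl member's reaction energy in electronic energy amounts to -44.5 kcal/mol, the (methoxycarbonyl)methyl member's to -47.9 kcal/mol; the two differ by 3.4 kcal/mol, with the (methoxycarbonyl)methyl member the lower.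

For the reaction energy in the zero-point-corrected energy the calculation returns -41.0 kcal/mol for the 4-chlorophenyl member and -43.9 kcal/mol for the (methoxycarbonyl)methyl member, so that the (methoxycarbonyl)methyl member lies 2.9 kcal/mol lower.

Subtracting the 4-chlorophenyl member's reaction energy from the (methoxycarbonyl)methyl member's gives the energy of a formal exchange: the (methoxycarbonyl)methyl member's reaction forwards, the 4-chlorophenyl member's backwards.

Between electronic energy and the zero-point-corrected energy the shifts in reaction energy are +3.5 kcal/mol for the 4-chlorophenyl member, +4.0 kcal/mol for the (methoxycarbonyl)methyl member; the difference reads -3.4 kcal/mol in electronic energy and -2.9 kcal/mol in the zero-point-corrected energy and so changes by 0.5 kcal/mol.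

For 1,131 pairs from 621 reactions of the class, this change of the kind of energy shifts a reaction energy by 3.9 kcal/mol and the difference within a pair by 0.3 kcal/mol, median sizes; in eight pairs out of ten the difference changes by at most 0.7 kcal/mol; a lower member can be named in electronic energy in 879 pairs: in the zero-point-corrected energy the same member is lower in 833, the other in none, and the call is too close in 46; that count includes this pair.

For one more pair from the class, the difference in the zero-point-corrected energy can be put equal to the one in electronic energy, a rule that is off by 0.7 kcal/mol or less eight times out of ten; the ranking is kept in 833 of 879 ranked pairs; one reaction energy alone shifts by 3.9 kcal/mol in the median, at least double the 0.3 kcal/mol of a difference; what is measured is the change of the kind of energy, not the error of the harmonic treatment.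

This pair's own difference changes by 0.5 kcal/mol between the two settings, within the rule's 0.7 kcal/mol; the (methoxycarbonyl)methyl member stays the lower member, in electronic energy and in the zero-point-corrected energy.

How often such an estimate holds was counted on some computed cases of the class; for further cases it may hold less often.

On the same geometries the more reliable ωB97M-V/def2-TZVP gives electronic reaction energies of -52.4 kcal/mol for the 4-chlorophenyl member and -54.5 kcal/mol for the (methoxycarbonyl)methyl member.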